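`COC(=O)[C@@]1(NC(C)=O)C[C@@:4]2(C)[N:5]=[N:2][C@@H:1]1[N:3]=[N:7]2`

The bonds at stake are C4-N7 and N3-C1, the two that break in `COC(=O)[C@@]1(NC(C)=O)C[C@@:4]2(C)[N:5]=[N:2][C@@H:1]1[N:3]=[N:7]2>>COC(=O)[C@@]1(NC(C)=O)C[C:4](C)=[N:5][N:2]=[CH:1]1.[N:3]#[N:7]`. C4 carries the methyl group and C1 a single hydrogen. These two bridgehead carbons are linked by three bridges: N5 and N2; N7 and N3; and the methylene with the quaternary carbon that bears the ester and acetamido groups. Once C4-N7 and N3-C1 are gone, N7 and N3 leave as dinitrogen, and N7-N3, drawn double in the reactant, is triple in that molecule. In the ring left behind, C4-N5 rises to a double bond, C1-N2 rises to a double bond, and N2-N5 drops to a single bond.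

The step drawn here, read from left to right, is a retro-Diels-Alder loss of dinitrogen from the bridged adduct of an azine and an alkene or allene.

Two questions are open. How high is the saddle point between the bridged reactant and these products, and how far does that number differ from one level to another? The saddle point and the minima on both sides were optimised at B3LYP-D3(BJ)/def2-SVP, and every other level named here is a single point on those geometries. Energies are given in electronic energy at B3LYP-D3(BJ)/def2-SVP in the gas phase and a barrier is counted from the minimum at the reactant end of the path, unless something else is named.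

For this step, the calculation finds an 8.9 kcal/mol barrier in electronic energy above the minimum at the reactant end of the path at B3LYP-D3(BJ)/def2-SVP in the gas phase. The step as a whole shows a reaction energy that comes to -36.3 kcal/mol in electronic energy between the minima at the two ends of the path at B3LYP-D3(BJ)/def2-SVP in the gas phase.

Take the dispersion term away and, on the same geometries, the calculation yields an 8.6 kcal/mol barrier in electronic energy above the minimum at the reactant end of the path at B3LYP/def2-SVP//B3LYP-D3(BJ)/def2-SVP in the gas phase. For the whole step there is a reaction energy that comes to -39.3 kcal/mol in electronic energy between the minima at the two ends of the path at B3LYP/def2-SVP//B3LYP-D3(BJ)/def2-SVP in the gas phase. At B3LYP-D3(BJ)/def2-SVP, in electronic energy, the D3(BJ) dispersion term moves the barrier, counted from the minimum at the reactant end of the path, by 0.3 kcal/mol: the two values count as about the same.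

A change of basis set alone leads to an 8.8 kcal/mol barrier in electronic energy above the minimum at the reactant end of the path at B3LYP-D3(BJ)/6-31G(d)//B3LYP-D3(BJ)/def2-SVP in the gas phase. The whole step then stands at a reaction energy that comes to -34.4 kcal/mol in electronic energy between the minima at the two ends of the path at B3LYP-D3(BJ)/6-31G(d)//B3LYP-D3(BJ)/def2-SVP in the gas phase. From B3LYP-D3(BJ)/def2-SVP to B3LYP-D3(BJ)/6-31G(d)//B3LYP-D3(BJ)/def2-SVP the barrier, counted from the minimum at the reactant end of the path, moves by 0.1 kcal/mol: the two values count as about the same; both barriers are in electronic energy in the gas phase.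

Two levels with another functional remain. One of them yields a 10.6 kcal/mol barrier in electronic energy above the minimum at the reactant end of the path at M06-2X/6-311+G(d,p)//B3LYP-D3(BJ)/def2-SVP in the gas phase. Beside it stands a reaction energy that comes to -38.9 kcal/mol in electronic energy between the minima at the two ends of the path at M06-2X/6-311+G(d,p)//B3LYP-D3(BJ)/def2-SVP in the gas phase. From B3LYP-D3(BJ)/def2-SVP to M06-2X/6-311+G(d,p)//B3LYP-D3(BJ)/def2-SVP the barrier, counted from the minimum at the reactant end of the path, rises by 1.7 kcal/mol; both barriers are in electronic energy in the gas phase. The other yields an 11.3 kcal/mol barrier in electronic energy above the minimum at the reactant end of the path at M06-2X/6-31G(d)//B3LYP-D3(BJ)/def2-SVP in the gas phase. With it comes a reaction energy that comes to -35.2 kcal/mol in electronic energy between the minima at the two ends of the path at M06-2X/6-31G(d)//B3LYP-D3(BJ)/def2-SVP in the gas phase. From B3LYP-D3(BJ)/def2-SVP to M06-2X/6-31G(d)//B3LYP-D3(BJ)/def2-SVP the barrier, counted from the minimum at the reactant end of the path, rises by 2.4 kcal/mol; both barriers are in electronic energy in the gas phase.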